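Which bonds change in this silyl compound, and how high is the barrier to that change?

Start with what the drawing gives you, the reaction as written: `CC/[N:9]=[CH:2]/[CH:3]=[CH:5]\[O:6][Si:1](C)(C)C>>CC[N:9](/[CH:2]=[CH:3]\[CH:5]=[O:6])[Si:1](C)(C)C`.

As drawn, from left to right, this step is a 1,5-shift of a silyl group from oxygen to nitrogen.

On the left stands an open chain of five atoms, N9, C2, C3, C5 and O6, with a group at each end. N9 carries an ethyl group and is joined to C2 by a double bond. O6 carries the trimethylsilyl group: Si1 is bonded to O6 and to three methyl groups. Between these two ends, C2, C3 and C5 each bear one hydrogen and no other substituent. C2-C3 is drawn as a single bond, the link between C3 and C5 as a double bond, and C5-O6 as a single bond. As drawn, C2 and O6 stand on the same side of the double bond between C3 and C5, and the ethyl group and C3 stand on opposite sides of the double bond at N9. The molecule holds no ring and no formal charge.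

Now take the changes one at a time. N9-Si1 forms, and O6-Si1 breaks. Si1 keeps its three methyl groups throughout. Along the chain, N9-C2 drops to a single bond, C2-C3 rises to a double bond, C3-C5 drops to a single bond, and C5-O6 rises to a double bond. That is one bond formed, one broken, and four changed in order, all in the same step.

On the right, the new features are the nitrogen-silicon bond and the carbon-oxygen double bond. N9 now bears the ethyl group, the trimethylsilyl group and C2 through three single bonds, C5 is an aldehyde carbon, and O6 bears no silicon. N9 and C5 stand on the same side of the new double bond between C2 and C3.

B3LYP-D3(BJ)/def2-SVP for energies, geometries and harmonic frequencies alike, an ideal gas at 298.15 K and 1 atm; in this class one molecule passes through the saddle point, and barriers count from the reactant at its lowest located minimum. The Gibbs free energy of activation is the electronic barrier plus the changes in zero-point energy and thermal enthalpy, plus the entropy term, which is minus the temperature times the change in entropy. This reaction's barrier: 9.4 kcal/mol in electronic energy, 15.1 kcal/mol in free energy; the correction is +5.7 kcal/mol. One molecule keeps its translation and nearly all its rotation: the entropy term alone comes to +5.8 kcal/mol. In the 46 reactions counted for this class the median correction is +2.3 kcal/mol, four in five from +1.7 kcal/mol to +3.6 kcal/mol; here it lies over that range. What to try on a further reaction of the class: add 2.3 kcal/mol, allow a margin of 1.3 kcal/mol; at least four cases in five stayed inside that. For this reaction the sum is 11.7 kcal/mol, the computed barrier 15.1 kcal/mol: a gap of 3.4 kcal/mol, outside the margin.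

How often such an estimate holds was counted on some computed cases of the class; for further cases it may hold less often.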